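`Cl[C:5]1=[CH:1]C[CH:3]=[CH:7]1.C[CH:8]=[O:9]`

The ring of reacting atoms at the saddle point holds six atoms, C1, C5, C7, C3, C8 and O9, in the exo arrangement with methyl as the reference group: `Cl[C:5]1=[CH:1]C[CH:3]=[CH:7]1.C[CH:8]=[O:9]>>C[C@@H:8]1[C@@H:3]2C[C@@H:1]([C:5](Cl)=[CH:7]2)[O:9]1`. The step drawn here, read from left to right, is a hetero-Diels-Alder reaction of a diene with a heterodienophile. The diene `Cl[C:5]1=[CH:1]C[CH:3]=[CH:7]1` is a cyclopentadiene with one chlorine: C1 and C3 are its end carbons, joined through an unlabelled methylene carbon, and the chlorine stands on the inner carbon C5, which is bonded to C1. Its partner `C[CH:8]=[O:9]` is acetaldehyde, whose carbonyl carbon C8 carries a methyl group and a hydrogen and is double-bonded to O9. Two bonds form: C3-C8 and C1-O9. C8-O9, C3-C7 and C5-C1 each drop to a single bond, and C7-C5 rises to a double bond. The product is a bicyclic ether in which the methylene carbon bridges C1 and C3, C1 bears O9 and C3 bears C8. In this class two molecules meet at the saddle point; its barriers here are measured from the separated molecules, at B3LYP-D3(BJ)/def2-SVP, on that level's own geometries and harmonic frequencies, each gas ideal at 1 atm, 298.15 K. The Gibbs free energy of activation is the electronic barrier plus the changes in zero-point energy and thermal enthalpy, plus the entropy term, which is minus the temperature times the change in entropy. This step's barrier is 20.5 kcal/mol in electronic energy and 36.0 kcal/mol in free energy: a correction of +15.5 kcal/mol. +14.0 kcal/mol is the entropy term by itself: where two molecules moved and turned freely, one unit does so at the saddle point, and the rest has become vibration. The class is counted over 630 steps: their median correction is +15.1 kcal/mol, and four in five of them fall between +14.2 kcal/mol and +15.9 kcal/mol; the step told here lies inside that range. An estimate for a further step of the class: its electronic barrier and 15.1 kcal/mol on top, give or take 0.9 kcal/mol; at least four counted steps in five bear that out. For this step the sum is 35.6 kcal/mol, the computed barrier 36.0 kcal/mol: a gap of 0.4 kcal/mol, inside the margin.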